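The chloro member: `Cl[CH2:5][C:8]([CH:9]=[N+:1]=[N-:6])=[O:4]>>[N:6]#[N:1].Cl[CH2:5][CH:9]=[C:8]=[O:4]`. The fluoro member: `O=[C:8]([CH:9]=[N+:1]=[N-:6])[CH2:5]F>>[N:6]#[N:1].O=[C:8]=[CH:9][CH2:5]F`. The two reactions shown share their class: either one, taken from left to right as drawn, is a Wolff rearrangement.

Both reactions start from one molecule and end in two, with the same labels on the same atoms, except that the oxygen, O4, is labelled only in the chloro member. On the left-hand side of each stands a diazo ketone: the carbonyl carbon C8 bears O4 and links C5 to C9, and C9 carries the diazo unit of N1 and N6. On the right-hand side stand a nitrogen molecule, with N1 triple-bonded to N6, and a ketene, with O4 double-bonded to C8, C8 double-bonded to C9, and C5 now on C9. The new bond on the right-hand side is C5-C9, which forms; C5-C8 and C9-N1 break. C8-C9 rises to a double bond, and N1-N6 rises to a triple bond. The one group changed is the halogen on C5: chlorine in the chloro member, fluorine in the fluoro member. On both sides it sits next to an atom whose bonds change, C5, and two bonds from C8 on the left-hand side and from C9 on the right-hand side.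

The four reaction energies are electronic energies, computed at B3LYP-D3(BJ)/def2-SVP; the structures of reactants and products were optimised once, in the gas phase, and both media use them; which member has the lower, that is the more negative, reaction energy is said only for differences above 1.0 kcal/mol; both reaction energies are defined alike: the difference between the separate, relaxed molecules of the two sides, with the left-hand side subtracted. The chloro member has a reaction energy of -22.8 kcal/mol in the gas phase, the fluoro member one of -24.8 kcal/mol; the difference comes to 2.0 kcal/mol, and the lower value belongs to the fluoro member. For the reaction energy in a conductor-like polarizable continuum model of toluene the calculation returns -22.2 kcal/mol for the chloro member and -23.8 kcal/mol for the fluoro member; the difference comes to 1.6 kcal/mol, and the lower value belongs to the fluoro member. Run the fluoro member's reaction forwards and the chloro member's backwards, on paper: the energy of that exchange is the fluoro member's reaction energy less the chloro member's. Putting the conductor-like model of toluene in place of the gas phase shifts the chloro member's reaction energy by +0.6 kcal/mol and the fluoro member's by +1.0 kcal/mol: the difference goes from -2.0 kcal/mol to -1.6 kcal/mol, a change of 0.4 kcal/mol. Within the class (135 counted pairs from 108 reactions), the median shift of a reaction energy is 1.4 kcal/mol in size, the median change of a difference 0.3 kcal/mol; eight in ten differences change by 0.6 kcal/mol or less; for the 63 pairs that can be ranked in the gas phase, the ranking in the conductor-like model of toluene is the same in 58, reversed in none and too close to call in 5; this pair is one of the pairs counted for the class. Looking ahead to the next pair of this class, estimate the difference in the conductor-like model of toluene by the one in the gas phase; eight times out of ten the two lie within 0.6 kcal/mol; the ranking is kept in 58 of 63 ranked pairs; for a single reaction energy the median shift is 1.4 kcal/mol: at least twice a difference's 0.3 kcal/mol; what is measured is the change of medium, not the error of the continuum model. This pair's own difference changes by 0.4 kcal/mol between the two settings, within the rule's 0.6 kcal/mol; in the gas phase as in the conductor-like model of toluene, the lower reaction energy belongs to the fluoro member.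

How often such an estimate holds was counted on some computed cases of the class; for further cases it may hold less often.

On the same geometries the more reliable ωB97M-V/def2-TZVP gives gas-phase reaction energies of -34.3 kcal/mol for the chloro member and -38.0 kcal/mol for the fluoro member.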